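The reactant `N/[CH:9]=[C:7](\N)C[CH:6]=[O:1]` carries an amino group on each carbon of its double bond. C9 is the outer alkene carbon, bearing one hydrogen and one amino group. C7 is the inner alkene carbon, bearing the other amino group and a methylene group. That single methylene group links C7 to the aldehyde carbon C6, which is double-bonded to O1. In the product `N[CH:9]1[O:1][CH:6]2C[C:7]12N` two new bonds are drawn: C7-C6 forms, and C9-O1 forms. The atoms C9, O1, C6 and C7 then make up a four-membered ring that contains the oxygen, while C7, C6 and the methylene carbon make up a three-membered ring, and the two rings share one edge. In the drawn structures C7-C9 drops to a single bond, and C6-O1 drops to a single bond. The reacting atoms form a ring of four atoms at the transition state.

From the structures alone, the forecaster reasoned that a synchronous union of the two double bonds would be unfavourable, so the path should be polar. The forecaster argued that the amino groups push electron density onto the alkene carbons, and that the tethered inner carbon would attack the aldehyde carbon. It reasoned that this attack would leave an iminium-like carbon and an alkoxide-like oxygen, which should then join to close the oxygen ring. The carbon-carbon bond was therefore expected to change before the carbon-oxygen bond. The forecaster reasoned that charges so separated could not persist as an intermediate, so one transition state was expected. The path was expected to run through two recognisable stages. The forecaster judged that the fused bicyclic product would be costly to build, so the transition state should come late and look like the product. The barrier was expected to pay for the three-membered ring, for the separation of charge and for the lost conjugation of the diamino alkene.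

Two conventions come before the numbers: by bond order is meant the Wiberg bond order in the IAO basis, by charge the IAO charge, and unless something else is named, an energy here is an electronic energy at B3LYP-D3(BJ)/def2-SVP in the gas phase, and a barrier is counted from the minimum at the reactant end of the path. The place to look near the top of the path is the pair of forming bonds across the ring of four atoms: 49% into the stretch of the path in which the bonds change, the electronic energy at B3LYP-D3(BJ)/def2-SVP in the gas phase stands at 54.3 kcal/mol above the minimum at the reactant end of the path; C7-C6 is 1.65 Å long (bond order 0.62), C9-O1 is 2.22 Å long (0.15). As to the location of the saddle point, the transition state lies at 53% of the stretch of the path in which the bonds change. On that location: the blind forecast that the transition state would be late does not hold: judged by how far the bond changes have come, the transition state is central. The calculation gives a barrier of 54.9 kcal/mol in electronic energy above the minimum at the reactant end of the path at B3LYP-D3(BJ)/def2-SVP in the gas phase. With the second functional on the same geometries it gives a barrier of 53.2 kcal/mol in electronic energy above the minimum at the reactant end of the path at ωB97M-V/def2-TZVP//B3LYP-D3(BJ)/def2-SVP in the gas phase. On the height: the blind forecast of 38.0 kcal/mol for the barrier in electronic energy above the minimum at the reactant end of the path at B3LYP-D3(BJ)/def2-SVP in the gas phase came out 16.9 kcal/mol too low.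

Beyond the saddle point the thing to watch is the contact between the oxygen and the outer carbon, alongside the carbon-carbon bond of the small ring: 74% into the stretch of the path in which the bonds change, the electronic energy at B3LYP-D3(BJ)/def2-SVP in the gas phase stands at 48.5 kcal/mol above the minimum at the reactant end of the path; C7-C6 is 1.51 Å long (bond order 0.90), C9-O1 is 1.94 Å long (0.53). How far along does each new bond reach its midpoint? The calculation finds that C7-C6 reaches half of its change at 42% of the stretch of the path in which the bonds change, and that C9-O1 reaches half of its change at 65% of that stretch. On the sequence: the blind forecast that C7-C6 would change before C9-O1 along the path has the numbers leaning in its favour: they put C7-C6 ahead, though not by enough on every measure for a firm call. On the shape of the path: the forecast that the path would run in two stages does not hold: the path has a single stage.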